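Which groups sit at the reacting atoms of `CC(C)[C@:5]1(C)[O:9][O:7][O:3][CH2:1]1>>[O:3]=[CH2:1].CC(C)/[C:5](C)=[O+:9]/[O-:7]`? C5 bears a methyl group and an isopropyl group and is a stereocentre; C1 is a methylene end with two hydrogens.

The step drawn here, read from left to right, is a cycloreversion of a primary ozonide to a carbonyl oxide and a carbonyl compound.

What is the reactant? The reactant, `CC(C)[C@@:5]1(C)[CH2:1][O:3][O:7][O:9]1`, is a saturated five-membered ring of C5, O9, O7, O3 and C1, with three oxygens in a row and the two carbons bonded to each other.

Which bonds change? Two bonds break, C5-C1 and O7-O3, and the ring parts into two molecules.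

What is new in the products? O3-C1 rises to a double bond, giving formaldehyde, `C=O`. C5-O9 rises to a double bond, giving the carbonyl oxide `C/[C:5](=[O+:9]\[O-:7])C(C)C`. O9 now bears a formal positive charge, O7 a formal negative charge, and C5 is no longer a stereocentre.

Electronic energies in the gas phase, barriers from the reactant at its lowest located minimum; both levels on geometries from B3LYP-D3(BJ)/def2-SVP.

At M06-2X/def2-TZVP this step's barrier is 25.8 kcal/mol, at ωB97M-V/def2-TZVP 24.5 kcal/mol: a move by -1.3 kcal/mol. The median move among 31 steps of its class computed alike is -1.4 kcal/mol; eight of ten are found in the span from -1.8 kcal/mol to -1.3 kcal/mol: this step lies at the upper edge of that span. On a next step computed alike the M06-2X/def2-TZVP barrier and the class's median together estimate the barrier that ωB97M-V/def2-TZVP would give, allowance 0.4 kcal/mol: eight of ten or more of the counted steps lay inside. This step's own barriers, 25.8 kcal/mol at M06-2X/def2-TZVP and 24.5 kcal/mol at ωB97M-V/def2-TZVP, differ by 1.3 kcal/mol; the class's median added gives a sum of 24.4 kcal/mol, 0.1 kcal/mol away: within the allowance. This step belongs to the 31 steps counted. ωB97M-V/def2-TZVP puts the barriers of this class too high, and here B3LYP-D3(BJ)/def2-SVP happens to be the better guide: in the gas phase it gives this step an electronic barrier of 15.1 kcal/mol above the reactant at its lowest located minimum.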